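The forecaster in this case saw the drawn structures and the bonds that change, and it saw no number: neither a barrier nor a length at the transition state. The reaction as drawn is `c1c(Br)ccc(C2=NN(C(C)=O)[C@H](C2)c2[c:8](ccc(c2)Br)[O-:7])c1.C[CH2:2][Br:9]>>[C@H]1(c2[c:8]([O:7][CH2:2]C)ccc(c2)Br)CC(=NN1C(C)=O)c1ccc(cc1)Br.[Br-:9]`. In kind, the step is a halide displacement at carbon by an aryloxide. In the substrate the ring carbon C8 carries the charged oxygen O7, and the neighbouring ring carbon carries the acetylated five-membered ring. C2 is the methylene carbon of the bromoethane and carries Br9. O7-C2 forms and C2-Br9 breaks. In the products O7 carries an ethyl group and Br9 stands alone as bromide.

The forecaster pictured O7 attacking C2 from the back with bromide leaving. The forecaster reasoned that the oxygen would be a fairly weak attacker because its charge would be spread into the ring. The forecaster expected the ring bromine and the polar amide group to stabilise that charge further. Charge would have to gather on the oxygen during the attack, so the reactant ion should be stabilised more than the transition state. The methyl group on C2 should add some penalty as well. The forecaster argued that the attraction between the two partners would do nothing for the barrier, and that contacts between the ethyl hydrogens and the oxygen would have to be given up. The forecaster concluded with one figure for the barrier.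

For the geometry, the forecaster judged that bromide would be a good leaving group and that the strong new carbon-oxygen bond would make the step mildly exothermic. The forecaster concluded that the transition state should be near-central to slightly early. It was therefore expected to show C2-Br9 clearly stretched and O7-C2 well above its final length.

The source of energies and geometries is a neural network potential, OrbMol v2. Numbers mean gas-phase free energy (low modes treated after Grimme, 298 K, 1 atm), counted from the complex of both partners, unless said otherwise. The calculation yields a barrier of 15.5 kcal/mol, and the blind forecast of 17.0 kcal/mol for the barrier came out 1.5 kcal/mol too high. A single starting conformer lies behind the barrier.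

The three reacting atoms show O7-C2-Br9 at 167° in the transition structure. GFN2-xTB supplied the Wiberg bond orders and the charges. The reacting bonds carry an O7-C2 bond order of 0.31 at the saddle point and a C2-Br9 bond order of 0.54, and the ring bond to the oxygen carries a C8-O7 bond order of 1.33.

For the breaking bond, the optimised structures have C2-Br9 measuring 1.98 Å at the reactant end and C2-Br9 measuring 2.43 Å at the saddle point. The forecast of 2.38 Å for C2-Br9 proved 0.05 Å too short. For the forming bond, the computed geometries have O7-C2 measuring 1.44 Å at the product end of the path and O7-C2 measuring 2.07 Å in the transition structure. The forecast of 2.00 Å for O7-C2 proved 0.07 Å too short. The potential was built to copy ωB97M-V/def2-TZVPD.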